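Which bonds have to be made and which have to be broken in `C[N:1]=[C:2]=[N:6]c1ccoc1.C[C:10](=[O:4])[OH:7]>>C/[N:1]=[C:2](/[NH:6]c1ccoc1)[O:4][C:10](C)=[O:7]`?

Two bonds have to be made, N6-H7 and C2-O4, and one has to be broken, O7-H7. The step drawn here, read from left to right, is an addition of a carboxylic acid to a carbodiimide over a ring of six, giving the O-acylisourea.

Start on the left of the arrow with the two molecules. The carbodiimide `C[N:1]=[C:2]=[N:6]c1ccoc1` has C2 at its centre, doubly bonded to N1 and to N6. A methyl group stands on N1, and a furan ring stands on N6, joined through a ring carbon that is not next to the ring oxygen. The partner `C[C:10](=[O:4])[OH:7]` is acetic acid, in which O4 is the carbonyl oxygen on C10 and O7 is the hydroxyl oxygen that carries H7.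

On the right of the arrow stands one molecule, `C/[N:1]=[C:2](/[NH:6]c1ccoc1)[O:4][C:10](C)=[O:7]`. Of the two nitrogens, N6 is the one that takes up H7. Of the acid's two oxygens, O4 is the one that ends up on C2, where it links C2 to C10. N6-C2 drops to a single bond, and O4-C10 drops to a single bond as well. C10-O7 rises to a double bond, and O7 is now the carbonyl oxygen of the acetyl group that O4 carries.

In this class two molecules become one; the two reaction energies told here are taken between the separate, relaxed molecules of the two sides, as the product side's energy less the reactant side's; the geometries, the harmonic frequencies and the energies all come from one level, B3LYP-D3(BJ)/def2-SVP in the gas phase. The electronic reaction energy of this step, -20.2 kcal/mol, becomes -17.8 kcal/mol with zero-point energy: the correction amounts to +2.4 kcal/mol. Every vibration keeps some energy even at absolute zero, its zero-point energy; two molecules end as one, so free motion has turned into further vibrations, and the product side holds more zero-point energy. Over all 22,029 computed steps in which two molecules become one, whatever their class, none larger than 28 non-hydrogen atoms, the middle one of the corrections is +4.5 kcal/mol; four in five stay between +3.4 kcal/mol and +5.6 kcal/mol; for a similar step of a class not counted here: add 4.5 kcal/mol to its electronic reaction energy; margin 1.1 kcal/mol. That count is mostly of cycloadditions, though, and a whole class of any kind can lie outside its margin. The 49 steps counted for this class have their median correction at +2.6 kcal/mol, and four in five of the corrections lie between +2.4 kcal/mol and +2.9 kcal/mol; the step told here stands at the lower end of that range. Knowing the class sharpens the estimate: add 2.6 kcal/mol to the electronic reaction energy of a further step to reach the one with zero-point energy, margin 0.3 kcal/mol, as far as that range reaches from the median; it is the correction's spread that the margin measures: how accurate the reaction energy is at this level is another matter. For this step the count of molecules alone leads to -15.7 kcal/mol, the calculation to -17.8 kcal/mol: a gap of 2.1 kcal/mol, outside the count's margin of 1.1 kcal/mol. By the class's median, -20.2 kcal/mol plus 2.6 kcal/mol, the estimate for this step is -17.6 kcal/mol: a gap of 0.2 kcal/mol to the computed -17.8 kcal/mol, inside the class's margin of 0.3 kcal/mol; of the two the class's rule lands nearer.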